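`C[S:1][O:6][C@H:2](C)[C:8]#[C:4]c1ccccc1`

Start with five atoms, S1, O6, C2, C8 and C4: at the saddle point of this step they form a ring of five, and that ring is where the bonds change. Here is the step as drawn: `C[S:1][O:6][C@H:2](C)[C:8]#[C:4]c1ccccc1>>C[S@@:1](=[O:6])[C:4](c1ccccc1)=[C:8]=[CH:2]C`. As drawn, from left to right, this step is a [2,3]-sigmatropic rearrangement of a propargylic sulfenate to an allenyl sulfoxide.

What can you read off the structures? In the reactant, S1 carries a methyl group and is bonded to O6, and O6 is bonded to C2, the stereocentre that bears a methyl group and a hydrogen. C2 is joined to C8, C8 is joined to C4 through a triple bond, and the phenyl ring stands on C4. Which bonds must change? C4-S1 forms, and C2-O6 breaks. In the product, O6 is doubly bonded to S1, S1 is bonded to C4, and C4, C8 and C2 make up the allene: C8-C2 gains double-bond character, and C4-C8, triple in the reactant, is double in the product.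

What about the energy? The saddle point and the minima on both sides were optimised at B3LYP-D3(BJ)/def2-SVP, and every other level here is a single point on those geometries. Two questions are open: how high is the barrier at each level, and where does the product lie against the reactant?

Unless the sentence names something else, read every energy as electronic energy at B3LYP-D3(BJ)/def2-SVP in the gas phase and every barrier as measured from the reactant at its lowest located minimum. At the geometry's own level, the calculation gives a 20.3 kcal/mol barrier at B3LYP-D3(BJ)/def2-SVP in the gas phase, in electronic energy, above the reactant at its lowest located minimum. The first single point yields an 18.9 kcal/mol barrier at B3LYP-D3(BJ)/6-31G(d)//B3LYP-D3(BJ)/def2-SVP in the gas phase, in electronic energy, above the reactant at its lowest located minimum. The second yields a 14.9 kcal/mol barrier at B3LYP-D3(BJ)/def2-TZVP//B3LYP-D3(BJ)/def2-SVP in the gas phase, in electronic energy, above the reactant at its lowest located minimum. The third, which changes functional and basis set alike, yields a 26.7 kcal/mol barrier at M06-2X/6-311+G(d,p)//B3LYP-D3(BJ)/def2-SVP in the gas phase, in electronic energy, above the reactant at its lowest located minimum.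

Now the product. The geometry's own level has a reaction energy of 7.4 kcal/mol at B3LYP-D3(BJ)/def2-SVP in the gas phase, in electronic energy, between the reactant and the product, each at its lowest located minimum. The first single point has a reaction energy of 4.1 kcal/mol at B3LYP-D3(BJ)/6-31G(d)//B3LYP-D3(BJ)/def2-SVP in the gas phase, in electronic energy, between the reactant and the product, each at its lowest located minimum. The second has a reaction energy of -4.8 kcal/mol at B3LYP-D3(BJ)/def2-TZVP//B3LYP-D3(BJ)/def2-SVP in the gas phase, in electronic energy, between the reactant and the product, each at its lowest located minimum. The third has a reaction energy of 10.0 kcal/mol at M06-2X/6-311+G(d,p)//B3LYP-D3(BJ)/def2-SVP in the gas phase, in electronic energy, between the reactant and the product, each at its lowest located minimum.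

And what do you get if you set each barrier against the geometry's own level? Going from B3LYP-D3(BJ)/def2-SVP to B3LYP-D3(BJ)/6-31G(d)//B3LYP-D3(BJ)/def2-SVP, in electronic energy in the gas phase, lowers the barrier, counted from the reactant at its lowest located minimum, by 1.4 kcal/mol. Next, going from B3LYP-D3(BJ)/def2-SVP to B3LYP-D3(BJ)/def2-TZVP//B3LYP-D3(BJ)/def2-SVP, in electronic energy in the gas phase, lowers the barrier, counted from the reactant at its lowest located minimum, by 5.4 kcal/mol. Then, going from B3LYP-D3(BJ)/def2-SVP to M06-2X/6-311+G(d,p)//B3LYP-D3(BJ)/def2-SVP, in electronic energy in the gas phase, raises the barrier, counted from the reactant at its lowest located minimum, by 6.4 kcal/mol. Outside that comparison, ωB97M-V/def2-TZVP, which benchmarks usually find more accurate, gives this step a barrier of 21.9 kcal/mol and a reaction energy of -1.2 kcal/mol on the same geometries. By experiment this kind of rearrangement runs downhill, even where a calculation makes it uphill: in solution, propargylic sulfenates as a rule turn wholly into the allenyl sulfoxides.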